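In `c1ccc([N+:2](=[CH2:8])[O-:3])cc1` the nitrogen N2 carries a phenyl ring, the oxygen O3 and the methylene carbon C8, with a formal positive charge on N2 and a formal negative charge on O3. In `C[C:9]#[C:7]c1ccoc1` the triple bond C7-C9 has a furyl ring on C7 and a methyl group on C9. The step as a whole reads `c1ccc([N+:2](=[CH2:8])[O-:3])cc1.C[C:9]#[C:7]c1ccoc1>>C[C:9]1=[C:7](c2ccoc2)[CH2:8][N:2](c2ccccc2)[O:3]1`. C8-C7 forms and O3-C9 forms. C8-N2 drops to a single bond. The product `C[C:9]1=[C:7](c2ccoc2)[CH2:8][N:2](c2ccccc2)[O:3]1` holds a ring of five atoms, C7, C8, N2, O3 and C9, with a double bond between C7 and C9. That ring keeps the phenyl ring on N2, the furyl ring on C7 and the methyl group on C9. The step drawn here, read from left to right, is a 1,3-dipolar cycloaddition of a nitrone to an alkyne.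

The forecaster judged the alkyne to be only weakly activated by a mild donor in the furyl ring and a weak donor in the methyl group. The forecaster expected the frontier-orbital gap not to be small, and it reasoned that a real barrier would remain above the separated molecules. The forecaster reasoned that trading the alkyne triple bond and the nitrone double bond for two new sigma bonds and a ring double bond would release much energy. The weak alkyne pi bond should add to that release, and the lost nitrone conjugation should temper it.

What follows is electronic energy at ωB97M-V/def2-TZVP on geometries from B3LYP-D3(BJ)/def2-SVP in the gas phase, with each barrier counted from the separated molecules, wherever nothing else is named. The climb to the saddle point comes out as an 11.0 kcal/mol barrier in electronic energy above the separated molecules at ωB97M-V/def2-TZVP//B3LYP-D3(BJ)/def2-SVP in the gas phase. The blind forecast of 18.0 kcal/mol for the barrier in electronic energy above the separated molecules at ωB97M-V/def2-TZVP//B3LYP-D3(BJ)/def2-SVP in the gas phase lies 7.0 kcal/mol over the calculated value.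

Zero-point energy comes in next, with a 12.1 kcal/mol barrier in electronic energy with zero-point energy above the separated molecules at ωB97M-V/def2-TZVP//B3LYP-D3(BJ)/def2-SVP in the gas phase as the result. Enthalpy then brings an 11.7 kcal/mol barrier in enthalpy above the separated molecules at ωB97M-V/def2-TZVP//B3LYP-D3(BJ)/def2-SVP in the gas phase. The free energy of activation is the free-energy difference between the saddle point and its starting point, the quantity that enters the rate constant. The harmonic treatment yields a 25.2 kcal/mol barrier in free energy (harmonic, 1 atm) above the separated molecules at ωB97M-V/def2-TZVP//B3LYP-D3(BJ)/def2-SVP in the gas phase. With the low modes treated after Grimme, the calculation arrives at a 26.2 kcal/mol barrier in free energy (low modes after Grimme, 1 atm) above the separated molecules at ωB97M-V/def2-TZVP//B3LYP-D3(BJ)/def2-SVP in the gas phase. A change of standard state leads to a 24.3 kcal/mol barrier in free energy (low modes after Grimme, 1 M) above the separated molecules at ωB97M-V/def2-TZVP//B3LYP-D3(BJ)/def2-SVP in the gas phase, and in the harmonic treatment to a 23.3 kcal/mol barrier in free energy (harmonic, 1 M) above the separated molecules at ωB97M-V/def2-TZVP//B3LYP-D3(BJ)/def2-SVP in the gas phase.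

Every figure so far starts from the separated molecules. The second starting point is the complex of the two partners, the minimum at the reactant end of the path. Counted from that complex, the calculation has an 18.7 kcal/mol barrier in electronic energy above the complex of the two partners at ωB97M-V/def2-TZVP//B3LYP-D3(BJ)/def2-SVP in the gas phase. The same zero carries a 20.2 kcal/mol barrier in free energy (low modes after Grimme, 1 atm) above the complex of the two partners at ωB97M-V/def2-TZVP//B3LYP-D3(BJ)/def2-SVP in the gas phase.

The step ends with a -45.5 kcal/mol reaction energy in electronic energy between the minima at the two ends of the path at ωB97M-V/def2-TZVP//B3LYP-D3(BJ)/def2-SVP in the gas phase. The path also carries a -44.1 kcal/mol reaction energy in electronic energy between the minima at the two ends of the path at B3LYP-D3(BJ)/def2-SVP in the gas phase. The two sides show a -53.3 kcal/mol reaction energy in electronic energy between the separate, relaxed molecules of the two sides at ωB97M-V/def2-TZVP//B3LYP-D3(BJ)/def2-SVP in the gas phase. The blind forecast of -41.0 kcal/mol for the reaction energy in electronic energy between the separate, relaxed molecules of the two sides at ωB97M-V/def2-TZVP//B3LYP-D3(BJ)/def2-SVP in the gas phase lies 12.3 kcal/mol over the calculated value.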